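Which bonds have to be made and which broken in `O=c1o[cH:2][cH:8][cH:4][c:1]1Cl.CC(C)(C)[C:6]#[CH:9]>>CC(C)(C)[C:6]1=[CH:9][C@@:1]2(Cl)C(=O)O[C@@H:2]1[CH:8]=[CH:4]2`? As drawn, from left to right, this step is a Diels-Alder reaction of a 2-pyrone with an alkyne. Two bonds form, C1-C9 and C2-C6, and each joins a carbon of one molecule to a carbon of the other. No bond breaks outright: every other change in this step is a change of bond order.

What are the two molecules? The pyrone `O=c1occcc1Cl` is a six-membered ring of five carbon atoms and one oxygen atom, with a carbonyl group on the carbon next to that oxygen. The alkyne `[CH:9]#[C:6]C(C)(C)C` has a terminal triple bond between C6 and C9.

What sits on the atoms that react? On the pyrone, C1 bears a chlorine atom and is bonded to the carbonyl carbon. At the other end of the reacting stretch, C2 bears a hydrogen atom and is bonded to the ring oxygen. Between them lie C4 and C8, and each of these bears a hydrogen atom. On the alkyne, C6 carries the tert-butyl group and C9 carries a hydrogen atom. The new bonds therefore pair the chlorine-bearing carbon with the hydrogen-bearing end of the alkyne, and the carbon beside the ring oxygen with the tert-butyl-bearing end.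

Which bonds change their order? Inside the pyrone ring, C1-C4 drops to a single bond and C8-C2 drops to a single bond, while C4-C8 rises to a double bond. C9-C6 is the triple bond of the alkyne, and in the product it is a double bond.

What does the product look like? In `CC(C)(C)[C:6]1=[CH:9][C@:1]2(Cl)[CH:4]=[CH:8][C@H:2]1OC2=O`, C1 and C2 are bridgeheads, each with four single-bonded neighbours. Three bridges of two atoms each connect them: C9 and C6 with their double bond, C4 and C8 with theirs, and the carbonyl carbon with the ring oxygen. The chlorine atom stays on C1, the tert-butyl group stays on C6, and the carbonyl group stays beside C1.

Energies are electronic, at B3LYP-D3(BJ)/def2-SVP in the gas phase, counted from the complex of the two partners; how far a bond has come means the share made of its change in Wiberg bond order between the path's two ends. 24.8 kcal/mol is the barrier, -29.7 kcal/mol the reaction energy. The saddle point has C1-C9 at 2.25 Å (bond order 0.31) and C2-C6 at 2.20 Å (bond order 0.35).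

At the saddle point the two forming bonds have come 34% of their way on the mean; its class, 157 steps computed alike, has a median of 33%, with eight of ten from 31% to 35%: this step lies at the upper edge of that span, within a point of its end. Of these steps the half with a reaction energy of -31.9 kcal/mol or under has its saddle points at a median of 32%, the other half at 34%: in this class the bonds have come less far at the saddle points of the more downhill steps; this step is of the less downhill half. Three classes, computed alike and ordered by their median reaction energies, each with that median and, behind it, the median of how far the bonds have come at its saddle points: a 1,3-dipolar cycloaddition of a nitrile ylide to an alkene, 168 steps: -61.8 kcal/mol, 23%; this step's class, 157 steps: -31.9 kcal/mol, 33%; a four-electron ring opening of a 1-azetine, 330 steps: -6.0 kcal/mol, 47%. Within 2 points of the median of this step's class: there lie eight of ten or more of its steps, and so much a next step of the class has to allow for; less far the more downhill that next step is. At the more reliable ωB97M-V/def2-TZVP the median reaction energy for the 1,3-dipolar cycloaddition of a nitrile ylide to an alkene would be about -70 kcal/mol in place of -61.8 kcal/mol.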